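`C1CC1[C:2]#[N+:7][O-:8].COB(OC)[C:5]#[CH:9]>>COB(OC)[c:5]1[o:8][n:7][c:2](C2CC2)[cH:9]1`

`C1CC1[C:2]#[N+:7][O-:8].C[C:5]#[CH:9]>>C[c:5]1[o:8][n:7][c:2](C2CC2)[cH:9]1`

The pair shown is made of two reactions of a single class: from left to right as drawn, a 1,3-dipolar cycloaddition of a nitrile oxide to an alkyne each time.

The single change between the two structures is one group on C5: a dimethoxyboryl group in the dimethoxyboryl member, a methyl group in the methyl member. The left-hand side of each reaction holds two separate molecules. One is the same in both: a nitrile oxide with a cyclopropyl ring on C2, a triple bond C2-N7, and O8 on N7, where N7 carries a formal plus charge and O8 a formal minus charge. The other is a terminal alkyne, with a triple bond between C5 and C9 and a hydrogen on C9. The right-hand side of each reaction is one molecule, built on a five-membered ring of C2, N7, O8, C5 and C9. It has two bonds that the left-hand side lacks: C2-C9 and O8-C5, both new. The formal charges are gone. Drawn with localised bonds, the ring has C2-N7 and C9-C5 as double bonds where the left-hand side has triple ones. No link between two atoms is gone. The changed group stands directly on C5 on both sides, on an atom whose bonds change: an alkyne carbon on the left-hand side, and on the right-hand side the ring carbon bonded to O8.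

Two reaction energies within 1.0 kcal/mol of each other are too close to call; otherwise the more negative one is named as the lower; both reaction energies are defined alike: the difference between the separate, relaxed molecules of the two sides, with the left-hand side subtracted; gas phase and electronic energy are common to the four reaction energies; at neither level is a structure relaxed again: reactants and products stand as optimised at B3LYP-D3(BJ)/def2-SVP.

The dimethoxyboryl member's reaction energy at B3LYP-D3(BJ)/def2-SVP amounts to -79.2 kcal/mol, the methyl member's to -82.4 kcal/mol: a difference of 3.2 kcal/mol, and the methyl member lies lower.

At ωB97M-V/def2-TZVP the reaction energy of the dimethoxyboryl member is -80.8 kcal/mol and that of the methyl member -85.4 kcal/mol; the difference comes to 4.6 kcal/mol, and the lower value belongs to the methyl member.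

On paper, the methyl member's reaction forwards and the dimethoxyboryl member's backwards add up to an exchange, whose energy is the methyl member's reaction energy less the dimethoxyboryl member's.

From B3LYP-D3(BJ)/def2-SVP to ωB97M-V/def2-TZVP, -1.6 kcal/mol is the shift of the dimethoxyboryl member's reaction energy and -3.0 kcal/mol that of the methyl member's; with its sign, the difference is -3.2 kcal/mol before and -4.6 kcal/mol after the change, 1.4 kcal/mol apart.

From 82 reactions of this class 101 pairs were formed and counted: 0.5 kcal/mol is the median size of a difference's change, 3.1 kcal/mol that of a reaction energy's shift; in eight pairs out of ten the change is 1.1 kcal/mol or less; a lower member is named at B3LYP-D3(BJ)/def2-SVP in 61 pairs; at ωB97M-V/def2-TZVP that member stays lower in 51, gives way in none, and the call is too close in 10; this pair was itself counted.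

Given a further pair from this class, estimate the difference at ωB97M-V/def2-TZVP by the one at B3LYP-D3(BJ)/def2-SVP; eight times out of ten the two lie within 1.1 kcal/mol; in 51 of the 61 ranked pairs the lower member stays the same; the 0.5 kcal/mol of a difference compares with 3.1 kcal/mol for a reaction energy on its own: at least double; what is measured is the change of level, not the error of either level.

Carried over unchanged, this pair's difference would be off by 1.4 kcal/mol, outside the 1.1 kcal/mol allowed; the methyl member stays the lower member, at B3LYP-D3(BJ)/def2-SVP and at ωB97M-V/def2-TZVP.

How often such an estimate holds was counted on some computed cases of the class; for further cases it may hold less often.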